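In `Oc1ccc([C:1]#[C:8][CH2:9][O:5][CH:4]=[CH2:2])cc1>>Oc1ccc([C:1]([CH2:2][CH:4]=[O:5])=[C:8]=[CH2:9])cc1`, C2-C1 has to be made and O5-C9 has to be broken. As drawn, from left to right, this step is a propargyl Claisen-type [3,3]-sigmatropic rearrangement to an allene.

The reactant is an ether: O5 carries a vinyl group on one side and a three-carbon chain with a triple bond on the other. In the vinyl group, C4 holds one hydrogen and is doubly bonded to C2, a methylene end with two hydrogens. On the other side of O5 stands the methylene carbon C9, joined to C8, and C8 is triply bonded to C1. C1 carries a phenol ring, attached through the ring carbon opposite the hydroxyl group. The product is an aldehyde and an allene in one molecule. C4 is the aldehyde carbon: C4-O5 rises to a double bond. C2-C4 drops to a single bond, and C2 is a methylene link between C4 and C1. C9-C8 rises to a double bond, and C8-C1 is a double bond in place of the triple bond. C1, C8 and C9 make up the allene, with C9 as its methylene end and C8 in the middle, bearing no hydrogen.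

Electronic energies in the gas phase are used throughout; both levels are run on one set of geometries, from B3LYP-D3(BJ)/def2-SVP; by reaction energy is meant the difference between the reactant and the product, each at its lowest located minimum. The reaction energy of this step is -17.4 kcal/mol at B3LYP/def2-SVP, -21.0 kcal/mol at B3LYP-D3(BJ)/def2-SVP: a shift of -3.6 kcal/mol. For this class (197 counted steps), shifts run from -3.2 kcal/mol to -0.1 kcal/mol in eight cases of ten, with a median of -1.7 kcal/mol; among those counted, this step lies under that span. For a further step of this class, the class's rule gives its reaction energy at B3LYP-D3(BJ)/def2-SVP as the one at B3LYP/def2-SVP less 1.7 kcal/mol, with a margin of 1.6 kcal/mol, that span's farthest reach from its median; such a margin covers the move from one level to the other and says nothing of the error left at the second. On this step: -17.4 kcal/mol less 1.7 kcal/mol gives -19.1 kcal/mol; at B3LYP-D3(BJ)/def2-SVP the calculation gives -21.0 kcal/mol; 1.9 kcal/mol apart, outside the margin.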